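A: Start with what the forecaster could see: the drawn reaction `c1ccc(Cc2ccc[n:2][c:5]2[N:8]=[N+:4]=[N-:3])cc1>>c1ccc(Cc2ccc[n:2]3[n:3][n:4][n:8][c:5]23)cc1`, the list of bonds that change, the level and the medium. It saw no number from the calculation, neither an energy nor a length nor a charge.

B: Then name the step.

A: The step drawn here, read from left to right, is an azide-tetrazole ring closure.

B: Read me the left side, atom by atom.

A: A six-membered ring holds the nitrogen N2. Next to it stands C5, which carries the azide group through N8, and the chain runs on from N8 over N4 to the terminal N3. The ring carbon on the other side of C5 bears a benzyl group.

B: And the right side?

A: There N3 is bonded to N2, so the chain is tied back to the ring. The new N2-N3 bond closes the ring. The product carries a five-membered ring fused to the six-membered one, and the benzyl group stays on its carbon.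

B: How did the forecaster picture the motion?

A: The forecaster reasoned that the lone pair on N2 would attack N3. It pictured a six-electron pericyclic closure.

B: And what did it make of the height?

A: The forecaster judged that N2 would be a respectable nucleophile. The forecaster thought that N3 would be electrophilic. It reasoned that the new ring would bring stabilization. The forecaster judged that the benzyl group would neither block the approach nor strongly change the electronics. It expected a slight rise in the nucleophilicity of N2 from that group. The forecaster concluded that the closure should be accessible and guessed one figure for the barrier.

B: The look of the transition state?

A: The forecaster reasoned that the step should be close to thermoneutral. It concluded that the transition state should stand at roughly the midpoint of the bond-forming coordinate. The forecaster judged that position central.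

B: And the forming bond?

A: The forecaster expected N2-N3 at the transition state to be shorter than the starting separation and longer than the final bond. It guessed one length from that picture.

B: Now the calculation. What frame do its energies stand in?

A: The level is ωB97M-V/def2-TZVP//B3LYP-D3(BJ)/def2-SVP in the gas phase and the energies are given in free energy (low modes after Grimme, 1 atm), unless something else is named; a barrier is counted from the minimum at the reactant end of the path.

B: What marks the saddle point, and what kind of path runs through it?

A: The transition state comes with a single imaginary frequency of 265i cm-1. Along the path the bonds change in one stage.

B: Does a surrounding continuum move the height?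

A: Going from the gas phase to the SMD (solvation model based on density) continuum model of acetonitrile at B3LYP-D3(BJ)/def2-SVP, in electronic energy, lowers the barrier, counted from the reactant at its lowest located minimum, by 1.1 kcal/mol. Going from the gas phase to the SMD (solvation model based on density) continuum model of toluene at B3LYP-D3(BJ)/def2-SVP, in electronic energy, moves the barrier, counted from the reactant at its lowest located minimum, by 0.9 kcal/mol, which counts as about the same.

B: And the height itself, across the functionals?

A: With the saddle point and the minima on both sides kept as optimised at B3LYP-D3(BJ)/def2-SVP, the barrier in free energy (low modes after Grimme, 1 atm) above the minimum at the reactant end of the path in the gas phase comes to 19.5 kcal/mol at B3LYP-D3(BJ)/def2-SVP, 19.7 kcal/mol at B3LYP-D3(BJ)/def2-TZVP, 21.8 kcal/mol at M06-2X/6-311+G(d,p), 19.8 kcal/mol at PBE0-D3(BJ)/def2-SVP and 19.4 kcal/mol at ωB97M-V/def2-TZVP. The blind forecast of 20.0 kcal/mol for the barrier in free energy (low modes after Grimme, 1 atm) above the minimum at the reactant end of the path at ωB97M-V/def2-TZVP//B3LYP-D3(BJ)/def2-SVP in the gas phase lies 0.6 kcal/mol over the calculated value and counts as a hit.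

B: What separates the two ends of the path?

A: The closure comes with a -4.3 kcal/mol reaction energy in free energy (low modes after Grimme, 1 atm) between the minima at the two ends of the path at ωB97M-V/def2-TZVP//B3LYP-D3(BJ)/def2-SVP in the gas phase. At this level and between these minima, the step runs further downhill than the forecaster's guess of close to thermoneutral.

B: On to the forming bond.

A: The calculation has N2-N3 at 1.35 Å at the product end of the path and N2-N3 at 2.01 Å at the transition state. The forecast of 2.00 Å for N2-N3 is 0.01 Å shorter than the calculated value and counts as a hit.

B: What happens on the two nitrogens that meet?

A: By bond order is meant the Wiberg bond order in the IAO basis, by charge the IAO charge, at B3LYP-D3(BJ)/def2-SVP. The calculation assigns a charge of -0.31 e on N2 at the reactant end of the path and a charge of -0.18 e on N2 at the transition state. At the other end of the new bond stand a charge of -0.13 e on N3 at the reactant end of the path and a charge of -0.07 e on N3 at the transition state.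

B: How far have the bonds come at the saddle point?

A: The structure carries an N2-N3 bond order of 0.43, a C5-N8 bond order of 1.16 and an N4-N3 bond order of 2.10. N2-N3 stands at 35% of its change in bond order. The blind forecast that the transition state would be central does not hold: the transition state is early.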